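What the forecaster could see was the drawn reaction, with the bonds that change, the level and the medium; what it could not see was any number of the calculation. The reaction as drawn is `COC(=O)[c:3]1c(=O)o[cH:4][cH:9][cH:8]1.CS[CH:7]=[CH2:6]>>COC(=O)[C@:3]12C(=O)O[C@H:4]([CH:9]=[CH:8]1)[C@@H:7](SC)[CH2:6]2`. The step drawn here, read from left to right, is a Diels-Alder reaction of a 2-pyrone with an alkene. Partner A is `COC(=O)[c:3]1[cH:8][cH:9][cH:4]oc1=O`, which bears C3, C4, C8 and C9, and partner B is `[CH2:6]=[CH:7]SC`, which bears C6 and C7. In partner A, C3 carries the ester group and stands next to the ring carbonyl, while C4 is bonded to the ring oxygen. In partner B, C7 carries the methylthio group and C6 is the methylene end. Two new bonds form, C3-C6 and C4-C7, and the product has a double bond between C8 and C9, while C3-C8, C9-C4 and C6-C7 become single bonds.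

The forecaster reasoned that the two carbonyl groups would pull density away from C3. It reasoned that the sulfur lone pair would push density onto C6. The forecaster mistook C3 for the electrophilic end of the diene, which in this pyrone is C4, and so concluded that the main orbital interaction would run between C3 and C6. It expected C3-C6 to be the short bond at the transition state and C4-C7 to be much longer. The forecaster thought that sulfur could hold cationic character at C7 during that delay. For the barrier, the forecaster reasoned that the ring would have to give up its delocalisation and that the two partners would lose translational and rotational freedom. It judged that the opposed polarity of the partners should offset part of this cost. The forecaster pictured one forming bond just begun and the ring carbons still largely planar. It concluded that the transition state would resemble the separated reactants and would be early.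

The first question is how high the climb is. The level is ωB97M-V/def2-TZVP//B3LYP-D3(BJ)/def2-SVP in the gas phase and the energies are given in free energy (low modes after Grimme, 1 M), unless something else is named; a barrier is counted from the separated molecules. Between the frontier orbitals of the separated partners, the gap from the HOMO of partner B to the LUMO of partner A at B3LYP-D3(BJ)/def2-SVP, 3.4 eV, is smaller than the gap from the HOMO of partner A to the LUMO of partner B at B3LYP-D3(BJ)/def2-SVP, 7.2 eV. The electronic part of the climb can be divided into the distortion of each partner and the interaction of the two. The 25.4 kcal/mol of electronic energy to distort partner A, the 13.4 kcal/mol of electronic energy to distort partner B and the electronic interaction energy of -22.2 kcal/mol between them add up to the barrier of 16.6 kcal/mol in electronic energy above the separated molecules at B3LYP-D3(BJ)/def2-SVP in the gas phase. In free energy, the calculation gives a barrier of 35.3 kcal/mol in free energy (low modes after Grimme, 1 M) above the separated molecules at ωB97M-V/def2-TZVP//B3LYP-D3(BJ)/def2-SVP in the gas phase. The blind forecast of 29.0 kcal/mol for the barrier in free energy (low modes after Grimme, 1 M) above the separated molecules at ωB97M-V/def2-TZVP//B3LYP-D3(BJ)/def2-SVP in the gas phase was 6.3 kcal/mol too low. Across the step as a whole, the free-energy balance comes to a reaction energy of -12.2 kcal/mol in free energy (low modes after Grimme, 1 M) between the separate, relaxed molecules of the two sides at ωB97M-V/def2-TZVP//B3LYP-D3(BJ)/def2-SVP in the gas phase.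

The geometry of the saddle point comes next, and this structure has a single imaginary frequency of 521i cm-1. At the carbon bearing the ester group, the new bond to the methylene end shows a C3-C6 distance of 2.19 Å at the transition state. The forecast of 2.10 Å for C3-C6 was 0.09 Å too short, which counts as a hit. At the ring carbon bonded to oxygen, the new bond to the sulfur-bearing carbon shows a C4-C7 distance of 2.14 Å. The forecast of 2.80 Å for C4-C7 was 0.66 Å too long.

How far have the bonds come at this point? The charges are IAO charges and the bond orders are of Wiberg's kind, in the IAO basis, at B3LYP-D3(BJ)/def2-SVP. The optimised structure has C3-C6 with a bond order of 0.40 at the transition state and C4-C7 with a bond order of 0.42. Around the ring of partner A stand C8-C9 with a bond order of 1.54, C3-C8 with a bond order of 1.27 and C9-C4 with a bond order of 1.31. Partner B contributes C6-C7 with a bond order of 1.41. In the imaginary mode, C4-C7 makes up 62% of the stretching of the two forming bonds in the imaginary mode. Along the path the bonds change in one stage. C3-C6 has covered 42% of the way to its product bond order at the transition state, and C4-C7 has covered 43% of the way to its product bond order. On average the two forming bonds stand at 43% of their change in bond order. The blind forecast that the transition state would be early does not hold: the transition state is central.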